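Start with the bonds you have to make and break: in `[N-:9]=[N+:3]=[O:1].CCC[C:2]1=[CH:6]CCCC1>>CCC[C@:2]12CCCC[C@H:6]1[O:1][N:3]=[N:9]2` two new bonds form, O1-C6 and N9-C2. Every atom on the left is still there on the right, so you lose nothing to a leaving group. Now read the left side with me. Nitrous oxide is a chain of three atoms, with O1 at one end, N3 in the middle and N9 at the other end. N3 carries the formal plus charge and N9 the formal minus charge. Beside it stands a six-membered carbon ring with one double bond. That double bond joins C2 and C6; C2 carries the propyl group, and C6 carries one hydrogen. As drawn, from left to right, this step is a 1,3-dipolar cycloaddition of nitrous oxide to an alkene.

Now read the right side. C6-C2 drops to a single bond, and O1-N3 drops to a single bond. You see N9-N3 drawn as a double bond on both sides. The formal charges on N3 and N9 are gone. Notice that the two ends of the chain, O1 and N9, each take up one new partner, while N3 takes up none. Follow the atoms round: O1, N3, N9, C2 and C6 close one ring, and C2 and C6 are shared with the old carbon ring. The propyl group is drawn the same on both sides, and you can leave it aside.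

You need a convention for the energies: unless something else is named, an energy here is an electronic energy at B3LYP-D3(BJ)/def2-SVP in the gas phase and a barrier is counted from the complex of the two partners. To read the bonds along the way, keep in mind that charges are IAO charges and bond orders are Wiberg bond orders in the IAO basis.

Put your finger on O1-C6 and N9-C2. 3% into the stretch of the path in which the bonds change, the electronic energy at B3LYP-D3(BJ)/def2-SVP in the gas phase stands at 16.7 kcal/mol above the complex of the two partners; O1-C6 is 2.46 Å long (bond order 0.05), N9-C2 is 2.42 Å long (0.06).

Where does the transition state lie? The transition state lies at 45% of the stretch of the path in which the bonds change. And how high is it? The calculation gives a 29.0 kcal/mol barrier at B3LYP-D3(BJ)/def2-SVP in the gas phase, in electronic energy, above the complex of the two partners. Beside it, the calculation has a 33.1 kcal/mol barrier at ωB97M-V/def2-TZVP//B3LYP-D3(BJ)/def2-SVP in the gas phase, in electronic energy, above the complex of the two partners. Is that transition state early or late? Early or late is judged here by the bond orders: on average the two forming bonds have come 41% of their way at the transition state (early under 40%, late over 60%), which makes it central; the place on the way, in per cent of the stretch, is a second measure. The path runs in one stage.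

Now turn back to O1-C6 and N9-C2. 49% into the stretch of the path in which the bonds change, the electronic energy at B3LYP-D3(BJ)/def2-SVP in the gas phase stands at 28.8 kcal/mol above the complex of the two partners; O1-C6 is 2.06 Å long (bond order 0.38), N9-C2 is 1.96 Å long (0.49). At 49% of that stretch the path is not yet at its end: the energy there lies 30.9 kcal/mol above the minimum at the product end of the path. The whole step comes out with a reaction energy of -2.1 kcal/mol at B3LYP-D3(BJ)/def2-SVP in the gas phase, in electronic energy, between the minima at the two ends of the path.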